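Student: How high is the barrier for `C[C@H:6]1[CH:9]=[C:8](C=O)[CH2:3][C:7]1=[O:5]>>C/[CH:6]=[CH:9]/[C:8](C=O)=[CH2:3].[C-:7]#[O+:5]`, and what does its transition state look like?

Tutor: At first sight the forecaster reasoned that C7 would leave with O5 as carbon monoxide once both of its ring bonds let go. As drawn, from left to right, this step is a cheletropic loss of carbon monoxide from a cyclic ketone to a diene.

Let us read the drawing slowly before we go on. The ring of the reactant has five atoms. Going round it we meet C6, C9, C8, C3 and C7. C7 carries O5 as its carbonyl oxygen and is bonded to C6 and C3. C9 and C8 share the ring double bond. C6 bears a methyl group and a hydrogen, C3 is a methylene, and C8 bears the formyl group. As drawn, C6-C7 and C3-C7 break. C6-C9 and C8-C3 rise to double bonds, C7-O5 rises to a triple bond, and C9-C8 drops to a single bond.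

Now follow the forecast, which had only such a drawing to go on. The forecaster reasoned that the methyl group should support the developing double-bond character at C6 better than anything at the unsubstituted C3. C6-C7 should then be the more stretched of the two breaking bonds at the transition state. C3-C7 would be only moderately elongated. The forecaster judged that the formyl group on C8 would sit away from the breaking bonds. It reasoned that this group would help mainly by stabilising the forming diene. For the height of the barrier, the forecaster reasoned that two sigma bonds would have to loosen with small help from the forming pi bonds until late on the path. It reasoned that the stability of carbon monoxide would keep the cost beneath that of a simple carbon-carbon homolysis. The forecaster concluded that the methyl and formyl groups would ease the barrier slightly. The forecaster judged that bond breaking would be substantially developed but incomplete at the transition state, and that this would make it central.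

Keep those expectations in mind, and let us take the questions one at a time, starting with geometry. Take C6-C7 to begin. The optimised structures carry C6-C7 measuring 1.54 Å at the reactant end of the path and C6-C7 measuring 2.36 Å at the transition state. The forecast of 2.35 Å for C6-C7 came out 0.01 Å too short, which counts as a hit.

Now turn to the second bond at the carbonyl carbon. In the calculation we find C3-C7 measuring 1.53 Å at the reactant end of the path and C3-C7 measuring 1.93 Å at the transition state. The forecast of 2.05 Å for C3-C7 came out 0.12 Å too long, which counts as a hit.

Lengths are one measure, and electrons give us another. By bond order is meant the Wiberg bond order in the IAO basis, by charge the IAO charge, at B3LYP-D3(BJ)/def2-SVP. The saddle point has a bond order of 0.28 for C6-C7 at the transition state and a bond order of 0.52 for C3-C7. Look also at the ring bonds around them, where the computed structure shows a bond order of 1.50 for C6-C9, a bond order of 1.30 for C8-C3 and a bond order of 1.32 for C9-C8. The departing pair of atoms has a bond order of 2.26 for C7-O5.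

How far along is the saddle point, then? C6-C7 stands at 71% of its change in bond order, and C3-C7 stands at 47% of its change in bond order. The two breaking bonds have made 59% of their change in bond order on average. The blind forecast that the transition state would be central holds: the transition state is central. The path runs in one stage.

That leaves your question about the height of the climb, and here we need the conventions. The level is B3LYP-D3(BJ)/def2-TZVP//B3LYP-D3(BJ)/def2-SVP in the gas phase and the energies are given in free energy (harmonic, 1 atm), unless something else is named; a barrier is counted from the minimum at the reactant end of the path. Two continuum models of the surroundings can be tried on the saddle point. Going from the gas phase to the SMD (solvation model based on density) continuum model of toluene at B3LYP-D3(BJ)/def2-SVP, in electronic energy, raises the barrier, counted from the reactant at its lowest located minimum, by 2.2 kcal/mol. Going from the gas phase to the SMD (solvation model based on density) continuum model of acetonitrile at B3LYP-D3(BJ)/def2-SVP, in electronic energy, raises the barrier, counted from the reactant at its lowest located minimum, by 3.1 kcal/mol. Now back to the free energy, with the functional varied. With the saddle point and the minima on both sides kept as optimised at B3LYP-D3(BJ)/def2-SVP, the barrier in free energy (harmonic, 1 atm) above the minimum at the reactant end of the path in the gas phase comes to 43.8 kcal/mol at B3LYP-D3(BJ)/def2-SVP, 46.5 kcal/mol at PBE0-D3(BJ)/def2-TZVP, 46.8 kcal/mol at ωB97M-V/def2-TZVP, 48.2 kcal/mol at ωB97X-D/def2-TZVP and 39.8 kcal/mol at B3LYP-D3(BJ)/def2-TZVP. The blind forecast of 44.0 kcal/mol for the barrier in free energy (harmonic, 1 atm) above the minimum at the reactant end of the path at B3LYP-D3(BJ)/def2-TZVP//B3LYP-D3(BJ)/def2-SVP in the gas phase came out 4.2 kcal/mol too high.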